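The structures as drawn place the reacting atoms in plain view. In `N[C:8](=O)[CH3:2]`, the carbonyl carbon C8 carries an amino group, a doubly bonded oxygen and the methyl carbon C2. In `C=[C:3]=[NH+:5][O-:9]`, the central carbon C3 is doubly bonded on one side to a terminal methylene group and on the other to the positively charged nitrogen N5, which bears one hydrogen and the negatively charged oxygen O9. The product `C=[C:3]([NH:5][O:9][C:8](N)=O)[CH3:2]` shows what has to happen between them. The bond C2-C8 breaks, so the methyl group leaves the carbonyl carbon. C2-C3 forms, which puts that methyl group on the central carbon of the cumulated unit, and C8-O9 forms, which joins the oxygen of the second molecule to the carbonyl carbon that remains attached to its amino group. N5-C3, drawn double in the reactant, drops to a single bond, and the formal charges on N5 and O9 are gone in the product. The methylene group keeps its double bond to C3 throughout.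

A carbon-carbon single bond is given up here while two new bonds are made in the same step. How high is the barrier for such an exchange, and how does the number depend on the level at which it is evaluated? For the energies a convention is needed: what follows is electronic energy at B3LYP-D3(BJ)/def2-SVP in the gas phase wherever nothing else is named, with each barrier counted from the separated molecules. The saddle point located in this way gives a 48.1 kcal/mol barrier in electronic energy above the separated molecules at B3LYP-D3(BJ)/def2-SVP in the gas phase.

The remaining levels are single points on the same optimised structures. With the same basis set, going from B3LYP-D3(BJ)/def2-SVP to B3LYP/def2-SVP//B3LYP-D3(BJ)/def2-SVP, in electronic energy in the gas phase, raises the barrier, counted from the separated molecules, by 5.8 kcal/mol. The value obtained there is a 53.9 kcal/mol barrier in electronic energy above the separated molecules at B3LYP/def2-SVP//B3LYP-D3(BJ)/def2-SVP in the gas phase. Turning to the next level, going from B3LYP-D3(BJ)/def2-SVP to M06-2X/def2-TZVP//B3LYP-D3(BJ)/def2-SVP, in electronic energy in the gas phase, raises the barrier, counted from the separated molecules, by 3.0 kcal/mol. That single point yields a 51.1 kcal/mol barrier in electronic energy above the separated molecules at M06-2X/def2-TZVP//B3LYP-D3(BJ)/def2-SVP in the gas phase. For the remaining level, going from B3LYP-D3(BJ)/def2-SVP to ωB97M-V/def2-TZVP//B3LYP-D3(BJ)/def2-SVP, in electronic energy in the gas phase, raises the barrier, counted from the separated molecules, by 2.3 kcal/mol. The corresponding result is a 50.4 kcal/mol barrier in electronic energy above the separated molecules at ωB97M-V/def2-TZVP//B3LYP-D3(BJ)/def2-SVP in the gas phase.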